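Let me read the drawing. The reactant is `C[C:7]1(C)[CH2:4][N:2](C(F)F)[C:1]1=O`. I count a ring of four atoms: C1, N2, C4 and C7. C1 carries the carbonyl oxygen and is bonded to N2 and to C7. N2 is the ring nitrogen. It carries a difluoromethyl group and has no hydrogen. C4 is a methylene, bonded to N2 and to C7. C7 carries two methyl groups and has no hydrogen, so C7 is a quaternary carbon with C1 on one side and C4 on the other.

Now the step as drawn: `C[C:7]1(C)[CH2:4][N:2](C(F)F)[C:1]1=O>>C[C:7](C)=[CH2:4].O=[C:1]=[N:2]C(F)F`. The step drawn here, read from left to right, is a [2+2] cycloreversion of a beta-lactam to an alkene and an isocyanate.

I list the bonds. C7-C1 breaks. C4-N2 breaks. These two bonds share no atom. C7 and C4 stay bonded, and C7-C4 rises to a double bond. N2 and C1 stay bonded, and N2-C1 rises to a double bond. C1 keeps its oxygen. The two methyl groups stay on C7. The difluoromethyl group stays on N2. So the ring comes apart into two molecules, one with C7 and C4, the other with C1 and N2.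

That much I can read off the drawing. The course of the two breaks and the height of the climb are still open, and I take them along the path. I settle my terms now. The setting, unless another is named: electronic energy, B3LYP-D3(BJ)/def2-SVP, the gas phase, with a barrier measured from the minimum at the reactant end of the path. By bond order is meant the Wiberg bond order in the IAO basis.

I start by watching C7-C1 and C4-N2 on the path. 27% of the way along the stretch of the path in which the bonds change, the electronic energy at B3LYP-D3(BJ)/def2-SVP in the gas phase lies 41.0 kcal/mol above the minimum at the reactant end of the path; C7-C1 measures 1.58 Å (bond order 0.84), C4-N2 measures 1.99 Å (0.70).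

Do C4-N2 and C7-C1 change together or one after the other? Along the path C4-N2 changes before C7-C1. C4-N2 reaches half of its change at 44% of the stretch of the path in which the bonds change, and C7-C1 reaches half of its change at 62% of that stretch. Along the path the bonds change in one stage.

Where does the transition state lie? The transition state is reached at 61% of the stretch of the path in which the bonds change.

How high is that point? The climb comes out as a barrier of 55.7 kcal/mol in electronic energy above the minimum at the reactant end of the path at B3LYP-D3(BJ)/def2-SVP in the gas phase. Beside it stands a barrier of 57.6 kcal/mol in electronic energy above the minimum at the reactant end of the path at ωB97M-V/def2-TZVP//B3LYP-D3(BJ)/def2-SVP in the gas phase.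

Which of C4-N2 and C7-C1 has come further there? At the transition state, C4-N2 is further along than C7-C1.

And how far along are the two breaks at that point? At the transition state the two breaking bonds stand, on average, at 64% of their change in bond order; under 40% counts as early and over 60% as late, so it is late; the per cent of the stretch measures something else, the place on the way.

I return to C7-C1 and C4-N2 beyond the transition state. 75% of the way along the stretch of the path in which the bonds change, the electronic energy at B3LYP-D3(BJ)/def2-SVP in the gas phase lies 52.5 kcal/mol above the minimum at the reactant end of the path; C7-C1 measures 2.04 Å (bond order 0.27), C4-N2 measures 2.31 Å (0.06). The path goes on beyond the point at 75% of that stretch: the energy there is still 39.6 kcal/mol above the minimum at the product end of the path. The calculation gives a 12.9 kcal/mol reaction energy in electronic energy between the minima at the two ends of the path at B3LYP-D3(BJ)/def2-SVP in the gas phase.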